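Two bonds have to be made and one has to be broken in `C/[CH:1]=[CH:7]\N.C[O:6][CH:4](C)C>>C[O:6][CH:7](N)[CH:1](C)[CH:4](C)C`: C4-C1 and O6-C7 form, and C4-O6 breaks. In this step, as in every member of its class, a carbon-carbon bond forms, a carbon-oxygen bond forms, a carbon-oxygen bond breaks and a carbon-carbon double bond becomes a single bond; the members are steps that start from two molecules, all from a public data set and recomputed here. The sorting looks at the changing bonds and at which of them share an atom, at nothing beyond in the molecules; the members hold up to 10 non-hydrogen atoms.

What are the two molecules? `C/[CH:1]=[CH:7]\N` is an open chain of three carbons. C1 and C7 share the double bond, C1 bears a methyl group and a hydrogen, and C7 bears an amino group and a hydrogen, with the methyl and amino groups drawn on the same side of that double bond. `C[O:6][CH:4](C)C` is an ether in which O6 links a methyl group to C4, and C4 bears two methyl groups and a hydrogen.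

Which atom of the ether meets which atom of the double bond? C4 meets C1, O6 meets C7, and C7-C1 drops to a single bond. At the saddle point C1, C7, O6 and C4 form a ring of four atoms.

What is new in the product `C[O:6][CH:7](N)[CH:1](C)[CH:4](C)C`? C7 now bears O6 with its methyl group, the amino group and a hydrogen. C1 now bears C4, a methyl group and a hydrogen, and C4 bears C1, two methyl groups and a hydrogen.

Geometries from B3LYP-D3(BJ)/def2-SVP; on them electronic energies in the gas phase, barriers from the separated molecules. Between B3LYP-D3(BJ)/def2-SVP and ωB97M-V/def2-TZVP this step's barrier moves by +10.2 kcal/mol: from 75.0 kcal/mol to 85.2 kcal/mol. The class's own record, 179 steps computed alike: a median move of +5.3 kcal/mol, eight of ten from +2.7 kcal/mol to +9.2 kcal/mol: this step lies over the upper end of that span. What carries over to a next step computed alike is the barrier at B3LYP-D3(BJ)/def2-SVP plus the class's median, with an allowance of 3.9 kcal/mol, as an estimate of the barrier at ωB97M-V/def2-TZVP: the sum lay that near in eight of ten or more of the steps counted. Left as it stands, this step's 75.0 kcal/mol at B3LYP-D3(BJ)/def2-SVP lies 10.2 kcal/mol from its barrier at ωB97M-V/def2-TZVP; with the median added the sum reads 80.3 kcal/mol and misses by 4.9 kcal/mol: outside the allowance. The 179 steps counted include this step.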